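The reacting atoms of `C=N[C:8](/C=[C:9](/C)[CH2:2][OH:7])=[O:4]>>[O:7]=[CH2:2].C=N[C:8]1([OH:4])C=[C:9]1C` carry a carbonyl oxygen on C8 and a hydroxymethyl arm on C9. What changes in this step is this: a carbon-carbon bond forms, a hydrogen-oxygen bond forms, a carbon-carbon bond breaks, a hydrogen-oxygen bond breaks, a carbon-oxygen single bond becomes a double bond and a carbon-oxygen double bond becomes a single bond; the class of this step holds steps that start from one molecule, taken from two public data sets and computed anew, that share one pattern of such changes with it. The class takes in which changing bonds share an atom and leaves out all else in a structure; in size the members go up to 10 non-hydrogen atoms. The one starting molecule, `C=N[C:8](=[O:4])/C=[C:9](/C)[CH2:2][OH:7]`, is an open chain. C8 bears O4 as its carbonyl oxygen, the nitrogen of a methylene imine, and an alkene carbon whose double bond runs to C9. That alkene carbon carries one hydrogen. C9 bears a methyl group and C2, a methylene carbon, and C2 bears the hydroxyl oxygen O7, with H7 on it. O7-H7 breaks and O4-H7 forms, which puts H7 on O4. C2-C9 breaks and C8-C9 forms. C2-O7 rises to a double bond and C8-O4 drops to a single bond. At the saddle point the reacting atoms O4, H7, O7, C2, C9 and C8 form a ring of six atoms. The step gives two molecules. C2 and O7 leave as `[CH2:2]=[O:7]`, formaldehyde. The other product, `C=N[C:8]1([OH:4])C=[C:9]1C`, is a cyclopropene: C8-C9 closes a new three-membered carbon ring, C8 now bears the hydroxyl group O4-H7 and the imine nitrogen, and C9 keeps the methyl group as its one substituent. Geometries from B3LYP-D3(BJ)/def2-SVP; on them electronic energies in the gas phase, barriers from the minimum at the reactant end of the path. From B3LYP/def2-SVP to B3LYP-D3(BJ)/def2-SVP this step's barrier goes from 84.2 kcal/mol to 82.4 kcal/mol: by -1.8 kcal/mol. That move has a median of -0.9 kcal/mol in its class (178 steps computed alike) and runs from -1.9 kcal/mol to 0.0 kcal/mol in eight of ten: this step lies inside that span. Here the allowance outweighs the class's median move, -0.9 kcal/mol; take the barrier at B3LYP/def2-SVP of a next step computed alike and add the median of its class; the barrier at B3LYP-D3(BJ)/def2-SVP should lie within 1.0 kcal/mol of that: in the class itself that held for eight of ten or more of the steps. If nothing is added, this step's barrier at B3LYP/def2-SVP is 1.8 kcal/mol off the one at B3LYP-D3(BJ)/def2-SVP; adding the median gives 83.3 kcal/mol and leaves 0.9 kcal/mol: within the allowance. This step is itself among the 178 steps counted.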